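As a bench chemist I read the groups on and next to the reacting atoms first, and the drawing is `F[C:7]([CH:1]=[CH2:8])=[CH2:4].CC1(C)CC(C)(C)[C:2]1=[S:5]>>CC1(C)CC(C)(C)[C:2]12[CH2:8][CH:1]=[C:7](F)[CH2:4][S:5]2`. As drawn, from left to right, this step is a hetero-Diels-Alder reaction of a diene with a thiocarbonyl compound. The diene carries fluorine on C7, an inner carbon of its four-carbon chain, and the other inner carbon, C1, bears a hydrogen. The two ends, C4 and C8, are methylene carbons, each with two hydrogens. C4 is double-bonded to C7 and C8 to C1, with a single bond, C1-C7, joining the two alkene units. The partner is a four-membered carbon ring in which C2 is double-bonded to sulfur, S5. Both ring neighbours of C2 are quaternary carbons, each bearing two methyl groups, and the fourth ring atom is a methylene carbon. Two bonds form: C8-C2 joins a diene end to the thiocarbonyl carbon, and C4-S5 joins the other diene end, the one attached to the fluorine-bearing carbon, to sulfur. C2-S5 drops to a single bond, C8-C1 and C7-C4 each drop to a single bond, and C1-C7 rises to a double bond. The product has a new six-membered ring of five carbons and one sulfur, and this ring shares C2 with the four-membered ring. Fluorine now sits on an alkene carbon, C7, and S5 bears C2 and C4. In the steps of this class two molecules meet at the saddle point; either barrier is a height above the separated molecules; energies, harmonic frequencies and geometries are from B3LYP-D3(BJ)/def2-SVP, each gas ideal, 1 atm, 298.15 K. Three terms lead from the electronic barrier to the free energy of activation: zero-point energy, thermal enthalpy, and minus the temperature times the entropy, each as a change. This step shows 15.3 kcal/mol as electronic barrier and 30.8 kcal/mol in free energy, hence a correction of +15.5 kcal/mol. The entropy term alone comes to +14.8 kcal/mol: at the saddle point two molecules move as one unit, and free motion has turned into vibration. Four in five corrections among 148 counted steps of this class fall between +13.8 kcal/mol and +15.8 kcal/mol; the median is +14.7 kcal/mol; the step told here lies inside that range. On a further step of the class add 14.7 kcal/mol to the electronic barrier and keep a margin of 1.1 kcal/mol: that held in at least four of five counted steps. For this step the sum is 30.0 kcal/mol, the computed barrier 30.8 kcal/mol: a gap of 0.8 kcal/mol, inside the margin.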